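`C[CH:8]=[C:9]=O.Fc1cc(F)cc([CH:1]=[O:2])c1>>C[C@H:8]1[C:9](=O)[O:2][C@H:1]1c1cc(F)cc(F)c1`

`C[CH:8]=[C:9]=O.COC(OC)[CH:1]=[O:2]>>COC(OC)[C@@H:1]1[C@H:8](C)[C:9](=O)[O:2]1`

Taken from left to right as drawn, the one reaction is a [2+2] cycloaddition of a ketene with a carbonyl compound to a beta-lactone and so is the other.

Same in both the 3,5-difluorophenyl member and the dimethoxymethyl member: the ketene on the left-hand side, with its methyl group on C8 and its oxygen on C9. Beside it on the left stands an aldehyde, with C1 double-bonded to O2. The right-hand side of each reaction is one molecule, a beta-lactone with a four-membered ring. The ring runs C1, C8, C9, O2, and closes back onto C1.

New on the right: C8-C1 forms and C9-O2 forms. C8-C9 drops to a single bond, and C1-O2 drops to a single bond. No atom is lost: everything on the left-hand side reappears in the product.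

The one change from member to member is the group on C1: a 3,5-difluorophenyl ring in the one, a dimethoxymethyl group in the other. On both sides it sits directly on an atom whose bonds change. On the left, C1 is the aldehyde carbon; on the right, it is a ring carbon bonded to O2 and C8. The two fluorine atoms stand further off, on the phenyl ring, and the two methoxy groups stand further off too, on the carbon attached to C1.

What is compared throughout is the electronic reaction energy at B3LYP-D3(BJ)/def2-SVP; reactants and products keep their gas-phase structures, and the solvent model is applied to these in a single-point calculation; one definition serves both members: right-hand side less left-hand side, taken between the separate, relaxed molecules of the two sides; reaction energies are ranked with their signs, the more negative being the lower, and not ranked at 1.0 kcal/mol or less apart.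

For the reaction energy in the gas phase the calculation returns -30.7 kcal/mol for the 3,5-difluorophenyl member and -38.3 kcal/mol for the dimethoxymethyl member; the dimethoxymethyl member's reaction energy is the lower of the two, by 7.6 kcal/mol.

The reaction energies in a conductor-like polarizable continuum model of acetonitrile are -31.4 kcal/mol (the 3,5-difluorophenyl member) and -38.2 kcal/mol (the dimethoxymethyl member); the dimethoxymethyl member's reaction energy is the lower of the two, by 6.8 kcal/mol.

The difference, the dimethoxymethyl member's reaction energy less the 3,5-difluorophenyl member's, is itself a reaction energy: that of a formal exchange, the dimethoxymethyl member's reaction run forwards and the 3,5-difluorophenyl member's run backwards.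

As the medium changes, the 3,5-difluorophenyl member's reaction energy shifts by -0.7 kcal/mol, the dimethoxymethyl member's by +0.1 kcal/mol; the difference between the two changes by 0.8 kcal/mol, from -7.6 kcal/mol to -6.8 kcal/mol.

From 357 reactions of this class 461 pairs were formed and counted: a pair's difference changes by a median of 0.3 kcal/mol, against 0.5 kcal/mol for a reaction energy alone, both as sizes; in eight pairs out of ten the change is 0.8 kcal/mol or less; ranking is possible in the gas phase for 393 pairs: in the conductor-like model of acetonitrile the ranking comes out the same in 383, opposite in none, too close to call in 10; this pair is part of that count.

In the case of one more pair from this class, estimate the difference in the conductor-like model of acetonitrile by the one in the gas phase; eight times out of ten the two lie within 0.8 kcal/mol; in 383 of the 393 ranked pairs the lower member stays the same; the 0.3 kcal/mol of a difference compares with 0.5 kcal/mol for a reaction energy on its own: larger, though not double; the accuracy of the continuum model is not what these counts test.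

The rule, applied to this pair, misses by 0.8 kcal/mol, within the 0.8 kcal/mol allowed; in the gas phase as in the conductor-like model of acetonitrile, the lower reaction energy belongs to the dimethoxymethyl member.

How often such an estimate holds was counted on some computed cases of the class; for further cases it may hold less often.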